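The furan `CO[c:2]1o[cH:8][cH:6][cH:7]1` carries a methoxy group on C2, and C8, on the other side of the ring oxygen, carries a hydrogen. The acetoxymethyl member of this pair is drawn as `CO[c:2]1o[cH:8][cH:6][cH:7]1.CC(=O)OC[CH:3]=[O:4]>>CO[C@@:2]12O[C@@H:8]([CH:6]=[CH:7]1)[O:4][C@H:3]2COC(C)=O`, and the difluoromethyl member as `CO[c:2]1o[cH:8][cH:6][cH:7]1.FC(F)[CH:3]=[O:4]>>CO[C@:2]12O[C@H:8]([CH:6]=[CH:7]1)[O:4][C@@H:3]2C(F)F`. In each, two bonds form, C2-C3 and C8-O4, where C3 and O4 are the carbon and oxygen of the aldehyde. The one change sits on C3: `CC(=O)OC[CH:3]=[O:4]` bears the acetoxymethyl group there, and `FC(F)[CH:3]=[O:4]` bears the difluoromethyl group. The varied group is thus bonded directly to a reacting atom. In the difluoromethyl group, two fluorine atoms stand on the carbon attached to C3; in the acetoxymethyl group, that carbon is a methylene carrying the ester oxygen.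

The forecaster reasoned that the ring would do the donating and that the aldehyde substituent would decide how eagerly the carbonyl accepted. Two fluorine atoms next to C3 should pull density out of the carbonyl and should lower its empty orbital. The forecaster thought the ester oxygen should act more weakly from one atom further away, but mistook the distance: that oxygen stands as many bonds from C3 as the fluorine atoms do. On the forecaster's premise, the acetoxymethyl aldehyde would stay close to an ordinary aliphatic one. The forecaster expected the difluoromethyl member to have the lower barrier and guessed a size for the gap.

The level is ωB97M-V/def2-TZVP//B3LYP-D3(BJ)/def2-SVP in the gas phase, the energies are given in electronic energy and a barrier is counted from the separated molecules, unless something else is named. The blind forecast that the difluoromethyl member would have the lower barrier holds: the barrier in electronic energy above the separated molecules at ωB97M-V/def2-TZVP//B3LYP-D3(BJ)/def2-SVP in the gas phase for the acetoxymethyl member, 21.3 kcal/mol, is higher than that for the difluoromethyl member, 17.9 kcal/mol. On the size of the gap, the blind forecast of 4.0 kcal/mol for the gap by which the difluoromethyl member would lie below the other, both barriers taken in electronic energy above the separated molecules at ωB97M-V/def2-TZVP//B3LYP-D3(BJ)/def2-SVP in the gas phase, came out 0.6 kcal/mol too large, which counts as a hit. Side by side, the barrier in electronic energy above the separated molecules at ωB97M-V/def2-TZVP//B3LYP-D3(BJ)/def2-SVP in the gas phase of the acetoxymethyl member lies 3.4 kcal/mol above that of the difluoromethyl member.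

The varied group stands on C3, one end of C2-C3. The next question is how far C2-C3 and C8-O4 have come at each transition state, where the reacting atoms form a ring of six atoms. The bond orders are of Wiberg's kind, in the IAO basis, at B3LYP-D3(BJ)/def2-SVP. The two members are about the same in the mean share of their change in bond order that the two forming bonds have made, the share of its change in bond order that C2-C3 has made, the share of its change in bond order that C8-O4 has made and the synchronicity, all at the transition state. C2-C3 is further along than C8-O4 at the transition state of the difluoromethyl member. As for the place on the path, the transition state is central in both members.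

The step ends in `CO[C@@:2]12[CH:7]=[CH:6][C@@H:8]([O:4][C@H:3]1COC(C)=O)O2` and `CO[C@:2]12[CH:7]=[CH:6][C@H:8]([O:4][C@@H:3]1C(F)F)O2`. In these products C3-O4 drops to a single bond and C7-C6 rises to a double bond. For the energy of the whole step, the reaction energy in electronic energy between the separate, relaxed molecules of the two sides at ωB97M-V/def2-TZVP//B3LYP-D3(BJ)/def2-SVP in the gas phase for the difluoromethyl member, -6.5 kcal/mol, is lower than that for the acetoxymethyl member, -2.9 kcal/mol. The two barriers appear once more at a second level: the barrier in electronic energy above the separated molecules at B3LYP-D3(BJ)/def2-SVP in the gas phase for the acetoxymethyl member, 17.9 kcal/mol, is higher than that for the difluoromethyl member, 14.9 kcal/mol.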